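I start with what the forecaster could see: the structures, the bonds that change, the level and the medium. It could see no number of the calculation. I look at the same drawing now. The step as drawn is `CC[C:8](=[O:2])/[C:6](Cl)=[C:5](/C)[O:3][C:7](C)=O>>CC/[C:8]([O:2][C:7](C)=O)=[C:6](\Cl)[C:5](C)=[O:3]`.

As drawn, from left to right, this step is a 1,5-shift of an acyl group between the two oxygens of an enol ester of a 1,3-dicarbonyl compound.

I read the left side. C8 carries the ethyl group and a ketone oxygen, O2. C6 carries the chlorine. C5 carries a methyl group and O3, and O3 carries the acetyl carbon C7. C6 and C5 share the double bond. Now the right side. C7 sits on O2, and O3 is a ketone oxygen on C5. The chlorine stays on C6. That settles the bookkeeping. O2-C7 forms. O3-C7 breaks. C8-C6 rises to a double bond. C6-C5 drops to a single bond. C5-O3 rises to a double bond. O2-C8 drops to a single bond. The acetyl group moves from one oxygen to the other.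

What can someone make of that with no numbers? The forecaster reasoned that the two sides should be close to mirror images. It reasoned that they should differ only in which end carries the ester. It expected the transition state to sit at the midpoint of the path, with the two carbon-oxygen bonds equal in length. It expected each of these bonds to be stretched clearly past a full bond and to stop well short of a broken one. The forecaster judged the acetyl carbon a moderately electrophilic ester carbon. It judged the ketone oxygen a weak nucleophile. The forecaster thought the chlorine on C6 would blunt O2 and raise the barrier a little. It thought the chlorine would also lower the cost of moving the double bond. The forecaster concluded that the barrier should rest on these two partners and on the chlorine.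

Now I go to the computed structures. I take the departing bond. The calculation has O3-C7 measuring 1.39 Å at the reactant end of the path. The saddle point shows O3-C7 measuring 1.74 Å at the transition state. The forecast of 1.95 Å for O3-C7 came out 0.21 Å too long.

Next, the bond being made. The optimised structure has O2-C7 measuring 1.76 Å. The forecast of 1.95 Å for O2-C7 came out 0.19 Å too long. The finished ester has O2-C7 measuring 1.39 Å at the product end of the path.

I need one convention before going on. Charges are IAO charges and bond orders are Wiberg bond orders in the IAO basis, at B3LYP-D3(BJ)/def2-SVP. How far have the bonds come? The saddle point carries O2-C7 with a bond order of 0.45 at the transition state and O3-C7 with a bond order of 0.47. Along the carbon chain I find C8-C6 with a bond order of 1.32 and C6-C5 with a bond order of 1.32. The two remaining bonds stand at C5-O3 with a bond order of 1.40 and O2-C8 with a bond order of 1.41. O2-C7 has made 46% of its change in bond order. O3-C7 has made 52% of its change in bond order. The two forming and breaking bonds have made 49% of their change in bond order on average. The blind forecast that the transition state would be central holds: the saddle point is central.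

Back to the two distances for a moment. O2-C7 at the transition state, 1.76 Å, and O3-C7, 1.74 Å, are about the same. The step carries a synchronicity of 0.94 at the transition state.

What does the motion across the saddle point look like? The structure has a single imaginary frequency of 385i cm-1. The path has a single stage. I split that mode between the two bonds. Of the stretching of the two forming and breaking bonds in the imaginary mode, O2-C7 makes up 50%. Of the stretching of the two forming and breaking bonds in the imaginary mode, O3-C7 makes up 50%.

Only the energies remain. Energies are given in electronic energy with zero-point energy at ωB97M-V/def2-TZVP//B3LYP-D3(BJ)/def2-SVP in the gas phase, unless something else is named, and a barrier is counted from the minimum at the reactant end of the path. I take the balance of the two ends. The step shows a -0.9 kcal/mol reaction energy in electronic energy with zero-point energy between the minima at the two ends of the path at ωB97M-V/def2-TZVP//B3LYP-D3(BJ)/def2-SVP in the gas phase. The climb comes out as a 13.0 kcal/mol barrier in electronic energy with zero-point energy above the minimum at the reactant end of the path at ωB97M-V/def2-TZVP//B3LYP-D3(BJ)/def2-SVP in the gas phase. The blind forecast of 28.0 kcal/mol for the barrier in electronic energy with zero-point energy above the minimum at the reactant end of the path at ωB97M-V/def2-TZVP//B3LYP-D3(BJ)/def2-SVP in the gas phase came out 15.0 kcal/mol too high.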